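In `C[C:3]#[N+:4][S-:9].COC(=O)[C:5](SC)=[CH2:6]>>COC(=O)[C@@:5]1(SC)[S:9][N:4]=[C:3](C)[CH2:6]1` the bonds to make are C3-C6 and S9-C5, and the bonds that give up order are C3-N4 and C6-C5. The step drawn here, read from left to right, is a 1,3-dipolar cycloaddition of a nitrile sulfide to an alkene.

The nitrile sulfide `C[C:3]#[N+:4][S-:9]` is a chain of four heavy atoms: a methyl group on C3, a triple bond from C3 to N4, and a single bond from N4 to S9. N4 carries the formal positive charge and S9 the formal negative charge, and the molecule as a whole is neutral. The alkene `COC(=O)[C:5](SC)=[CH2:6]` has its double bond between C5 and C6. C6 is a methylene end with two hydrogens and nothing else on it. C5 is the substituted end, and it carries two groups: a methyl ester, attached through its carbonyl carbon, and a methylsulfanyl group, attached through its sulfur. That sulfur takes no part in the bond changes as drawn; S9 is the sulfur that reacts.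

The ends of the two molecules pair up: C3 with the methylene end C6, and S9 with the substituted end C5. The C6-C5 double bond drops to a single bond. The C3-N4 triple bond as drawn becomes a double bond, and the nitrogen-sulfur single bond stays. The product `COC(=O)[C@:5]1(SC)[CH2:6][C:3](C)=[N:4][S:9]1` has a new five-membered ring of S9, N4, C3, C6 and C5, and the formal charges are gone. C5 now bears the ester, the methylsulfanyl group, S9 and C6, and is a stereocentre as drawn. C3 bears its methyl group, C6 and the double bond to N4, and C6 sits with its two hydrogens between C3 and C5.

Barriers from the complex of the two partners, in electronic energy, in the gas phase, on geometries optimised at B3LYP-D3(BJ)/def2-SVP. Counted from the separated molecules this step's barrier at M06-2X/def2-TZVP is 5.5 kcal/mol: the two first bind to a complex 6.2 kcal/mol below them, and it is from that complex that the climb to the saddle point starts; so the barriers here count from it. This step's barrier reads 11.7 kcal/mol at M06-2X/def2-TZVP and 11.7 kcal/mol at ωB97M-V/def2-TZVP, a move by 0.0 kcal/mol. Eight of ten of the 667 steps of its class computed alike show a move between -1.5 kcal/mol and -0.3 kcal/mol, with a median of -0.9 kcal/mol: this step lies over the upper end of that span. What to allow for on a next step of this class computed alike: 0.6 kcal/mol around the barrier at M06-2X/def2-TZVP with the class's median added, as in eight of ten or more of these steps. On this step itself 11.7 kcal/mol with the median added gives 10.8 kcal/mol, 0.9 kcal/mol from the 11.7 kcal/mol at ωB97M-V/def2-TZVP: outside that allowance; with nothing added the two barriers lie 0.0 kcal/mol apart; this step is itself among the 667 steps counted.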